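Trifluoromethyl member: `O=[C:1]1[CH2:5][CH:2]=[C:4](C(F)(F)F)[CH2:7][O:8]1>>O=[C:1]=[O:8].FC(F)(F)[C:4]([CH:2]=[CH2:5])=[CH2:7]`. 4-acetylphenyl member: `CC(=O)c1ccc([C:4]2=[CH:2][CH2:5][C:1](=O)[O:8][CH2:7]2)cc1>>CC(=O)c1ccc([C:4]([CH:2]=[CH2:5])=[CH2:7])cc1.O=[C:1]=[O:8]`. One class holds both reactions shown: taken from left to right as drawn, either one is a retro-hetero-Diels-Alder loss of carbon dioxide from a 3,6-dihydro-2-pyranone to a diene.

One change separates the two structures: C4 bears a trifluoromethyl group in the trifluoromethyl member and a 4-acetylphenyl group in the 4-acetylphenyl member. Left-hand side, in both members: a single molecule, a six-membered ring with one oxygen in it. The ring atoms in order are the carbonyl carbon C1, the methylene C5, C2, C4, the methylene C7 and O8, which closes back onto C1; the ring double bond lies between C2 and C4. Right-hand side, in both members: two molecules, carbon dioxide, made of C1, O8 and the carbonyl oxygen, and a diene, the chain C5, C2, C4, C7. C1-C5 and C7-O8 break, and the ring is gone. No pair of atoms is newly joined. C2-C4 drops to a single bond. C5-C2 and C4-C7 each rise to a double bond, and O8-C1 rises to a double bond as well. On each side the changed group stands on C4 itself, an atom whose bonds change: a ring carbon on the left, an inner carbon of the diene on the right, between C2 and C7. In the trifluoromethyl member the carbon of the group is bonded straight to C4. In the 4-acetylphenyl member a benzene ring carbon is bonded to C4. The acetyl group sits further off, para on that benzene ring.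

The four numbers rest on the structures optimised in the gas phase; both reaction energies are defined alike: the difference between the separate, relaxed molecules of the two sides, with the left-hand side subtracted; the level B3LYP-D3(BJ)/def2-SVP and electronic energy are common to the four reaction energies; reaction energies are ranked with their signs, the more negative being the lower, and not ranked at 1.0 kcal/mol or less apart. For the reaction energy in the gas phase the calculation returns 2.7 kcal/mol for the trifluoromethyl member and 3.3 kcal/mol for the 4-acetylphenyl member; the two differ by 0.6 kcal/mol: too close to call. The trifluoromethyl member has a reaction energy of 6.2 kcal/mol in a conductor-like polarizable continuum model of acetonitrile, the 4-acetylphenyl member one of 7.6 kcal/mol; the two differ by 1.4 kcal/mol, with the trifluoromethyl member the lower. The difference, the 4-acetylphenyl member's reaction energy less the trifluoromethyl member's, is what a formal exchange would cost or give: the 4-acetylphenyl member's reaction forwards together with the trifluoromethyl member's backwards. The trifluoromethyl member's reaction energy shifts by +3.5 kcal/mol between the gas phase and the conductor-like model of acetonitrile; the 4-acetylphenyl member's shifts by +4.3 kcal/mol; the difference was +0.6 kcal/mol and becomes +1.4 kcal/mol: a change of 0.8 kcal/mol. The count for this class covers 300 pairs built from 247 reactions: this change of medium shifts a reaction energy by 3.2 kcal/mol and the difference within a pair by 0.5 kcal/mol, median sizes; in eight pairs out of ten the difference changes by at most 1.0 kcal/mol; a lower member is named in the gas phase in 215 pairs; in the conductor-like model of acetonitrile that member stays lower in 198, gives way in 1, and the call is too close in 16; this pair was itself counted. On a further pair from this class, take the difference in the conductor-like model of acetonitrile to be its value in the gas phase: within 1.0 kcal/mol of that value eight times out of ten; the lower member stays the lower in 198 of 215 pairs that can be ranked; the 0.5 kcal/mol of a difference compares with 3.2 kcal/mol for a reaction energy on its own: at least double; what is measured is the change of medium, not the error of the continuum model. In this pair the difference changes by 0.8 kcal/mol, within the rule's 1.0 kcal/mol; in the gas phase no lower member can be named, while in the conductor-like model of acetonitrile the trifluoromethyl member lies lower.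

How often such an estimate holds was counted on some computed cases of the class; for further cases it may hold less often.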